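What can be read off the drawing before any number is asked for? The starting structure `O=[N+]([O-])[C:3](=[CH2:9])[CH2:1][CH2:5][C:2]([N+](=O)[O-])=[CH2:7]` is a chain of six carbon atoms, C9, C3, C1, C5, C2 and C7, with a terminal methylene group at each end. C3 and C2 each bear a nitro group; C1 and C5 are the two saturated methylene carbons in the middle. The reaction is `O=[N+]([O-])[C:3](=[CH2:9])[CH2:1][CH2:5][C:2]([N+](=O)[O-])=[CH2:7]>>O=[N+]([O-])[C:3]([CH2:9][CH2:7][C:2]([N+](=O)[O-])=[CH2:5])=[CH2:1]`. C9-C7 forms, C1-C5 breaks, C3-C1 and C5-C2 each rise to a double bond, and C9-C3 and C2-C7 each drop to a single bond. The product drawn is the same molecule as the starting one. The six reacting atoms form a ring of six at the transition state, and that ring comes in two shapes, boat and chair. The bonds are the same on both paths; only the shape names the fork.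

What would one say without a computer? The forecaster reasoned that the nitro groups on C3 and C2 would stabilise radical character there and, mistakenly, that this would loosen the transition state, whereas radical stabilisation at those positions tends to tighten it. From that mistaken premise it reasoned that the electronic penalty of a boat should shrink. The forecaster argued that the two polar nitro groups would still repel each other across a boat and would be kept apart in a chair. The forecaster expected that the chair path would have the lower barrier, though by a margin it thought would be reduced against the unsubstituted hydrocarbon.

Before any energy can be weighed, its convention has to be known: barriers are counted from the reactant at its lowest located minimum; unless something else is named they are given in electronic energy, in the gas phase, at ωB97M-V/def2-TZVP//B3LYP-D3(BJ)/def2-SVP. On the question of which shape: the blind forecast that the chair path would have the lower barrier holds: the barrier in electronic energy above the reactant at its lowest located minimum at ωB97M-V/def2-TZVP//B3LYP-D3(BJ)/def2-SVP in the gas phase on the boat path, 44.4 kcal/mol, is higher than that on the chair path, 30.0 kcal/mol. As for the size of the gap, the blind forecast of 4.0 kcal/mol for the gap by which the chair path would lie below the other, both barriers taken in electronic energy above the reactant at its lowest located minimum at ωB97M-V/def2-TZVP//B3LYP-D3(BJ)/def2-SVP in the gas phase, came out 10.4 kcal/mol too small.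

Now each path to its saddle point, beginning with the boat. How long are the two changing bonds there? The optimised structure has 2.08 Å for C9-C7 and 2.08 Å for C1-C5 at the boat transition state. How far has each bond come? That needs a definition: by bond order is meant the Wiberg bond order in the IAO basis, at B3LYP-D3(BJ)/def2-SVP. By that count, C9-C7 has made 48% of its change in bond order at the boat transition state, and C1-C5 has made 52% of its change in bond order.

The same two questions go to the chair. Its saddle point shows 1.75 Å for C9-C7 and 1.75 Å for C1-C5 at the chair transition state. In bond order, C9-C7 has made 71% of its change in bond order, while C1-C5 has made 29% of its change in bond order. In sequence, at the chair transition state, C1-C5 is less advanced than C9-C7.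

Does either path gain anything from the product side? In the calculation, the reaction energy in electronic energy between the separate, relaxed molecules of the two sides at ωB97M-V/def2-TZVP//B3LYP-D3(BJ)/def2-SVP in the gas phase on the chair path, 0.0 kcal/mol, and that on the boat path, 0.0 kcal/mol, are about the same.

Then the verdict from the common zero: the barrier in electronic energy above the reactant at its lowest located minimum at ωB97M-V/def2-TZVP//B3LYP-D3(BJ)/def2-SVP in the gas phase of the boat path lies 14.4 kcal/mol above that of the chair path. On these barriers, the chair path is favoured over the boat path, of the paths computed.

What sets the two saddle points apart? For the new bond, C9-C7 at the chair transition state, 1.75 Å, is shorter than that bond at the boat transition state, 2.08 Å. In its progress, the share of its change in bond order that C9-C7 has made at the chair transition state, 71%, is larger than that at the boat transition state, 48%. For the other bond, the share of its change in bond order that C1-C5 has made at the chair transition state, 29%, is smaller than that at the boat transition state, 52%. As to position along the path, the transition state is central in both paths.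

Does the gap depend on the level of the energies? At the level of the geometries, the barrier in electronic energy above the reactant at its lowest located minimum at B3LYP-D3(BJ)/def2-SVP in the gas phase on the chair path, 22.9 kcal/mol, is lower than that on the boat path, 38.3 kcal/mol.

And the C1-C5 distance at the transition state beside the barrier?

In this pair the lower barrier in electronic energy above the reactant at its lowest located minimum at ωB97M-V/def2-TZVP//B3LYP-D3(BJ)/def2-SVP in the gas phase goes with the shorter C1-C5 distance at the transition state.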